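Student: What happens in `COC(=O)[C:3]1=[CH:11][C@@H:6]2[C:1](=O)[O:10][C@H:4]1[C:9](SC)=[C:7]2C>>COC(=O)[c:3]1[cH:11][cH:6][c:7](C)[c:9](SC)[cH:4]1.O=[C:1]=[O:10]`, how high is the barrier, and how far along the path does the transition state sit?

Tutor: Someone shown only these structures would think of the driving force at once: a benzene ring would form, a very stable small molecule would leave, and the driving force would be enormous. As drawn, from left to right, this step is a retro-Diels-Alder loss of carbon dioxide from the bicyclic adduct of a 2-pyrone and an alkyne.

Let us read the drawing slowly. C1 carries the carbonyl oxygen and is bonded to C6 and O10, and O10 is bonded to C4. These atoms make a lactone bridge across a six-membered carbocycle of C3, C11, C6, C7, C9 and C4. C3 bears the ester group, C9 bears the thiomethyl group, and C7 bears a methyl group. The two bonds that break are C6-C1 and C4-O10.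

Now follow the forecast. The forecaster concluded that the transition state would be early, with both breaking bonds only modestly stretched. The forecaster argued that C4 would carry developing positive character as C4-O10 stretched, with the thiomethyl group on neighbouring C9 as a strong pi donor, but was probably mistaken to count on that group, which donates toward C7 rather than C4. It thought that the departing oxygen would hold negative charge well. The forecaster concluded that C4-O10 should be stretched further than C6-C1 at the transition state. The forecaster judged that the thiomethyl group, through that supposed donation to C4, would lower the cost of that cleavage, and that the new benzene ring would already be felt at the transition state.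

With that in mind, let us take the calculation one question at a time. The saddle point has a single imaginary frequency of 567i cm-1, and the path runs in one stage.

Start with the bond to the carbonyl carbon, where the calculation has a C6-C1 distance of 1.55 Å at the reactant end of the path and a C6-C1 distance of 1.77 Å at the transition state. The forecast of 2.02 Å for C6-C1 is 0.25 Å longer than the calculated value.

Turn now to the carbon-oxygen bond, which shows a C4-O10 distance of 1.46 Å at the reactant end of the path and a C4-O10 distance of 1.93 Å at the transition state. The forecast of 2.20 Å for C4-O10 is 0.27 Å longer than the calculated value.

Lengths are one measure, and bond orders are another. The bond orders are of Wiberg's kind, in the IAO basis and the charges are IAO charges, at B3LYP-D3(BJ)/def2-SVP. The two breaking bonds appear as C6-C1 with a bond order of 0.63 at the transition state and C4-O10 with a bond order of 0.44. In the departing fragment there is O10-C1 with a bond order of 1.42.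

Look next inside the six-membered ring. The ring bonds at C6 carry C6-C11 with a bond order of 1.13 and C6-C7 with a bond order of 1.07. Those at C4 carry C3-C4 with a bond order of 1.14 and C4-C9 with a bond order of 1.16. The two ring bonds drawn double in the reactant carry C11-C3 with a bond order of 1.61 and C7-C9 with a bond order of 1.60.

How far have the breaking bonds come? C6-C1 has made 31% of its change in bond order, and C4-O10 has made 50% of its change in bond order. On average the two breaking bonds stand at 40% of their change in bond order. For the pair, the calculation has a synchronicity of 0.75 at the transition state. At the transition state, C6-C1 is less advanced than C4-O10. The blind forecast that the transition state would be early does not hold: this is a central transition state.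

That leaves the energies, and one convention covers them. What follows is electronic energy with zero-point energy at M06-2X/def2-TZVP on geometries from B3LYP-D3(BJ)/def2-SVP in the gas phase wherever nothing else is named, with each barrier counted from the minimum at the reactant end of the path. Over the whole step the calculation has a reaction energy in electronic energy with zero-point energy between the minima at the two ends of the path at M06-2X/def2-TZVP//B3LYP-D3(BJ)/def2-SVP in the gas phase that comes to -50.6 kcal/mol. For the height of the saddle point it has a barrier in electronic energy with zero-point energy above the minimum at the reactant end of the path at M06-2X/def2-TZVP//B3LYP-D3(BJ)/def2-SVP in the gas phase that comes to 18.5 kcal/mol. The blind forecast of 27.0 kcal/mol for the barrier in electronic energy with zero-point energy above the minimum at the reactant end of the path at M06-2X/def2-TZVP//B3LYP-D3(BJ)/def2-SVP in the gas phase lies 8.5 kcal/mol over the calculated value.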